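Which bonds change in the step `CCC(=O)[C:1]1=[C:7](OC)[CH2:9][C:8](=O)[O:3][CH2:6]1>>CCC(=O)[C:1]([C:7](OC)=[CH2:9])=[CH2:6].O=[C:8]=[O:3]`, what barrier does it have at two levels of theory, and what is to be allowed for on a next step of its class?

C1 carries a propanoyl group, joined through its carbonyl carbon, and C7 carries a methoxy group, joined through its oxygen. These two carbons share the double bond of the ring. C8 is the carbonyl carbon of a cyclic ester: O3 is the ester oxygen inside the ring, and the carbonyl oxygen stands outside it. C9 and C6 are methylene carbons. C9 lies between C7 and C8, and C6 lies between O3 and C1. The ring of the reactant `CCC(=O)[C:1]1=[C:7](OC)[CH2:9][C:8](=O)[O:3][CH2:6]1` has six members, five carbons and one oxygen, read round as C1, C7, C9, C8, O3, C6.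

The step drawn here, read from left to right, is a retro-hetero-Diels-Alder loss of carbon dioxide from a 3,6-dihydro-2-pyranone to a diene.

Two ring bonds break: C9-C8 and C6-O3. On one side of the ring, the single bond C8-O3 lies between these two. On the other side lie the three bonds C7-C9, C1-C7 and C1-C6. C8 and O3 leave as one unit that keeps the carbonyl oxygen, and O3-C8 rises to a double bond, which gives carbon dioxide, `O=C=O`. In the chain of four carbons that stays behind, C9-C7 rises to a double bond, C1-C6 rises to a double bond, and C7-C1 drops to a single bond. The product `[CH2:9]=[C:7](OC)[C:1](=[CH2:6])C(=O)CC` is an open-chain diene with methylene ends at C9 and C6, the methoxy group on C7 and the propanoyl group on C1. Each methylene carbon keeps its two hydrogens.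

Geometries from B3LYP-D3(BJ)/def2-SVP; on them electronic energies in the gas phase, barriers from the reactant at its lowest located minimum.

From B3LYP/def2-SVP to B3LYP-D3(BJ)/def2-SVP this step's barrier goes from 35.2 kcal/mol to 34.1 kcal/mol: by -1.1 kcal/mol.

For that change the class's median is -1.0 kcal/mol over 476 steps computed alike; eight of ten lie between -1.7 kcal/mol and -0.1 kcal/mol; this step lies inside that span.

What to allow for on a next step of this class computed alike: 0.9 kcal/mol around the barrier at B3LYP/def2-SVP with the class's median added, as in eight of ten or more of these steps.

On this step itself 35.2 kcal/mol with the median added gives 34.2 kcal/mol, 0.1 kcal/mol from the 34.1 kcal/mol at B3LYP-D3(BJ)/def2-SVP: within that allowance.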